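In `C[C:1]1=[CH:3][C:6]1(C)[C:4](C)(N)[NH2:7]>>[H]/[N:7]=[C:4](/C)N.C[C:1]1=[C:6](C)[CH2:3]1` the bonds to be made and broken are these: C3-H7 forms, H7-N7 breaks and C6-C4 breaks. Three more bonds change their order. C4-N7 rises to a double bond, C1-C6 rises to a double bond, and C3-C1 drops to a single bond.

What do the structures say about the atoms involved? The reactant `C[C:1]1=[CH:3][C:6]1(C)[C:4](C)(N)[NH2:7]` has a three-membered carbon ring with a double bond between C1 and C3. C6 is the third ring atom, and it carries a methyl group and the side chain through C4. C4 carries a methyl group and two amino groups, one of them with N7. H7 starts on N7 and ends on C3. In `[H]/[N:7]=[C:4](/C)N`, C4 and N7 are joined by a double bond, and C4 still carries its methyl group and the other amino group. The product `C[C:1]1=[C:6](C)[CH2:3]1` keeps the three-membered ring, now with its double bond between C1 and C6 and with C3 as the methylene corner.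

The calculation has one saddle point between the two minima. That saddle point and the minima on both sides were optimised at B3LYP-D3(BJ)/def2-SVP, and M06-2X/def2-TZVP and ωB97M-V/def2-TZVP are single points on those geometries. What does each of these two levels do to the barrier? How high is the barrier at each of the three? And what lies between the two ends of the path?

One convention comes ahead of the energies: unless something else is named, an energy here is an electronic energy at B3LYP-D3(BJ)/def2-SVP in the gas phase, and a barrier is counted from the minimum at the reactant end of the path.

Take the shifts level by level. In the calculation, set against B3LYP-D3(BJ)/def2-SVP, M06-2X/def2-TZVP//B3LYP-D3(BJ)/def2-SVP raises the barrier, counted from the minimum at the reactant end of the path, by 7.9 kcal/mol, both in electronic energy in the gas phase. For the second single point, set against B3LYP-D3(BJ)/def2-SVP, ωB97M-V/def2-TZVP//B3LYP-D3(BJ)/def2-SVP raises the barrier, counted from the minimum at the reactant end of the path, by 8.1 kcal/mol, both in electronic energy in the gas phase.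

Now the barriers, in the same order of levels. The geometry's own level returns a barrier in electronic energy above the minimum at the reactant end of the path at B3LYP-D3(BJ)/def2-SVP in the gas phase that comes to 45.5 kcal/mol. Next comes a barrier in electronic energy above the minimum at the reactant end of the path at M06-2X/def2-TZVP//B3LYP-D3(BJ)/def2-SVP in the gas phase that comes to 53.4 kcal/mol. The third entry is a barrier in electronic energy above the minimum at the reactant end of the path at ωB97M-V/def2-TZVP//B3LYP-D3(BJ)/def2-SVP in the gas phase that comes to 53.6 kcal/mol.

What about the two ends of the path? The computed value at the geometry's own level is a reaction energy of -2.1 kcal/mol in electronic energy between the minima at the two ends of the path at B3LYP-D3(BJ)/def2-SVP in the gas phase. Next comes a reaction energy of 1.6 kcal/mol in electronic energy between the minima at the two ends of the path at M06-2X/def2-TZVP//B3LYP-D3(BJ)/def2-SVP in the gas phase. The third entry is a reaction energy of 2.5 kcal/mol in electronic energy between the minima at the two ends of the path at ωB97M-V/def2-TZVP//B3LYP-D3(BJ)/def2-SVP in the gas phase.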